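Exam question: for the step `COC(=O)C[C:5]#[N+:9][S-:8].c1coc([C:4]#[CH:6])n1>>COC(=O)C[c:5]1[n:9][s:8][c:4](-c2ncco2)[cH:6]1`, how high is the barrier, what lengths do the forming bonds have at the transition state, and where on the path does that transition state lie?

The forecaster saw the structures, the bonds that change, the level and the medium, and it saw no number of the calculation. As drawn, from left to right, this step is a 1,3-dipolar cycloaddition of a nitrile sulfide to an alkyne. Partner A is `COC(=O)C[C:5]#[N+:9][S-:8]`, which bears C5, S8 and N9, and partner B is `[CH:6]#[C:4]c1ncco1`, which bears C4 and C6.

The structures can be read directly. In partner A, C5 carries the methylene that leads to the ester group and is triply bonded to N9. N9 carries a formal positive charge and is bonded to S8, which carries a formal negative one. In partner B, C6 is the terminal alkyne carbon and bears the hydrogen, while C4 bears the oxazole ring. Two new bonds form, C5-C6 and S8-C4, and no bond breaks as drawn. The product holds a new five-membered ring with one sulfur and one nitrogen atom, and this ring carries both the ester side chain and the oxazole.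

The forecaster reasoned that nitrile sulfides were reactive dipoles and terminal alkynes good partners. It judged that the oxazole on C4 would speed the addition slightly. The forecaster inferred a figure for the barrier above the complex from these judgements. The forecaster reasoned that sulfur was a large atom forming long bonds. It expected C5-C6 to be fairly well developed at the transition state and S8-C4 to be still quite long. It guessed a length for each of the two. The forecaster reasoned that long forming bonds and an exothermic driving force would place the transition state early.

For the calculation, what follows is free energy (low modes after Grimme, 1 atm) at ωB97M-V/def2-TZVP on geometries from B3LYP-D3(BJ)/def2-SVP in the gas phase wherever nothing else is named, with each barrier counted from the complex of the two partners. The path runs in one stage. Between the partners, the electronic distortion energy of partner A at B3LYP-D3(BJ)/def2-SVP in the gas phase, 12.6 kcal/mol, is larger than that of partner B, 5.7 kcal/mol. The surrounding medium comes next. Going from the gas phase to the SMD (solvation model based on density) continuum model of toluene at B3LYP-D3(BJ)/def2-SVP, in electronic energy, raises the barrier, counted from the separated molecules, by 2.8 kcal/mol. Likewise, going from the gas phase to the SMD (solvation model based on density) continuum model of acetonitrile at B3LYP-D3(BJ)/def2-SVP, in electronic energy, raises the barrier, counted from the separated molecules, by 4.2 kcal/mol.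

Turning to the complex of the two partners, the barrier in free energy (low modes after Grimme, 1 atm) above the complex of the two partners in the gas phase, always with the saddle point and the minima on both sides as optimised at B3LYP-D3(BJ)/def2-SVP, comes to 14.5 kcal/mol at B3LYP-D3(BJ)/def2-SVP, 14.4 kcal/mol at B3LYP/6-31G(d), 14.7 kcal/mol at B3LYP-D3(BJ)/6-31G(d), 13.1 kcal/mol at PBE0-D3(BJ)/def2-SVP and 17.4 kcal/mol at ωB97M-V/def2-TZVP. The blind forecast of 18.0 kcal/mol for the barrier in free energy (low modes after Grimme, 1 atm) above the complex of the two partners at ωB97M-V/def2-TZVP//B3LYP-D3(BJ)/def2-SVP in the gas phase was 0.6 kcal/mol too high, which counts as a hit.

The geometry of the saddle point answers the second part of the question. The optimised structure has a C5-C6 distance of 2.40 Å at the transition state, and the forecast of 2.15 Å for C5-C6 was 0.25 Å too short. The sulfur side of the new ring shows an S8-C4 distance of 2.68 Å; the forecast of 2.45 Å for S8-C4 was 0.23 Å too short. The finished ring then has a C5-C6 distance of 1.43 Å at the product end of the path and an S8-C4 distance of 1.74 Å. The path as a whole carries a reaction energy of -79.5 kcal/mol in free energy (low modes after Grimme, 1 atm) between the minima at the two ends of the path at ωB97M-V/def2-TZVP//B3LYP-D3(BJ)/def2-SVP in the gas phase.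

The third part concerns the electrons. Charges are IAO charges and bond orders are Wiberg bond orders in the IAO basis, at B3LYP-D3(BJ)/def2-SVP. The bond order of C5-C6 at the transition state, 0.20, and that of S8-C4, 0.19, are about the same. Within the two partners, the calculation has C5-N9 with a bond order of 2.20 at the transition state and C6-C4 with a bond order of 2.57. Charge moves between the partners: partner A has given up 0.09 e of charge at the transition state, and partner B has taken up 0.09 e of charge at the transition state. The sulfur atom goes from -0.13 e on S8 at the reactant end of the path to 0.09 e on S8 at the transition state. For the forming bonds, C5-C6 stands at 16% of its change in bond order, and S8-C4 stands at 17% of its change in bond order. S8-C4 and C5-C6 are about equally far along at the transition state, with a synchronicity of 0.98 at the transition state. On average the two forming bonds stand at 16% of their change in bond order at the transition state. On the position of the saddle point along the path, the blind forecast that the transition state would be early holds: the transition state is early.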